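`C/C=[C:8](/N)[C:4](=[CH2:5])[NH2:3]`

Which bonds have to be made and broken among C8, C5 and C4 in `C/C=[C:8](/N)[C:4](=[CH2:5])[NH2:3]>>C/C=[C:8](/N)[CH2:5][C-:4]=[NH2+:3]`? The steps of one class all share one pattern of changing bonds between the same elements; in this step a carbon-carbon bond forms, a carbon-carbon bond breaks, a carbon-nitrogen single bond becomes a double bond and a carbon-carbon double bond becomes a single bond; the members are steps that start from one molecule, taken from a public data set and computed anew. Membership goes by the changing bonds and by which of them share an atom, not by what else the molecule bears; the largest member has 10 non-hydrogen atoms.

What is the reactant? It is an open-chain diene of five carbons, and its drawing carries no formal charge. C5 is a methylene end, double-bonded to C4. C4 carries the amino group of N3 and is joined by a single bond to C8. C8 carries a second amino group and is double-bonded to a carbon that bears one hydrogen and a methyl group.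

Which bonds change between these atoms? C8-C5 forms and C8-C4 breaks. C4-N3 rises to a double bond, and C4-C5 drops to a single bond.

What stands at the saddle point? There, C8, C5 and C4 form a three-membered ring, and N3 lies outside it.

What is new in the product? The new bond joins C8 to C5, and C5 is now a methylene link between C8 and C4. C4 has two neighbours, C5 and N3, and bears a formal negative charge. N3, double-bonded to C4, bears two hydrogens and a formal positive charge.

In this class one molecule passes through the saddle point; level, geometries and harmonic frequencies: B3LYP-D3(BJ)/def2-SVP, gas phase; both barriers count from the minimum at the reactant end of the path. Zero-point energy is what a molecule's vibrations keep at absolute zero; a barrier takes in its change from starting point to saddle point. In electronic energy the barrier is 68.7 kcal/mol, with zero-point energy 66.4 kcal/mol: this step's correction comes to -2.3 kcal/mol. Among 110 steps of this class the correction runs from -2.6 kcal/mol to -1.6 kcal/mol in four cases of five, with -2.0 kcal/mol as its median; the step told here lies inside that range. On a further step of the class take 2.0 kcal/mol off the electronic barrier and keep a margin of 0.6 kcal/mol: that held in at least four of five counted steps. Applied here the rule yields 66.7 kcal/mol, the calculation 66.4 kcal/mol; that leaves 0.3 kcal/mol, which is inside the margin.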